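Groups at the reacting atoms, read off `Brc1ccc([CH2:3][OH:1])cc1.C[CH:4]=[O:6]>>Brc1ccc([CH:3]=[O:1])cc1.C[CH2:4][OH:6]`: C3 carries a para-bromophenyl ring, O1 and two hydrogens, one of them named H3, while C4 carries a methyl group, one hydrogen and a double bond to O6. The step drawn here, read from left to right, is an uncatalysed transfer of two hydrogens from an alcohol to a carbonyl group. The alcohol is para-bromobenzyl alcohol, `[OH:1][CH2:3]c1ccc(Br)cc1`: a six-membered benzene ring with bromine on one carbon and, on the carbon opposite, the methylene carbon C3. O1 is the hydroxyl oxygen, and its hydrogen is H1. The carbonyl partner is acetaldehyde, `C[CH:4]=[O:6]`. Its oxygen O6 is bonded to C4 alone and bears no hydrogen. All the atoms are drawn neutral on both sides of the arrow.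

Now the bonds. H3 passes from carbon to carbon: the C3-H3 bond breaks and the H3-C4 bond forms. H1 passes from oxygen to oxygen: the O1-H1 bond breaks and the H1-O6 bond forms. So two bonds form and two break, and all four are bonds to hydrogen. Between the heavy atoms, C3-O1 rises to a double bond and C4-O6 drops to a single bond. The bromine, the ring and the methyl group appear in no bond change. New on the right are a carbonyl group in para-bromobenzaldehyde, `[O:1]=[CH:3]c1ccc(Br)cc1`, where C3 now bears the ring, one hydrogen and O1, and a hydroxyl group in ethanol, `C[CH2:4][OH:6]`, where C4 now bears two hydrogens and O6 bears the former H1.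

Electronic energies in the gas phase, barriers from the separated molecules; both levels on geometries from B3LYP-D3(BJ)/def2-SVP. This step's barrier is 25.2 kcal/mol at M06-2X/def2-TZVP and 26.7 kcal/mol at ωB97M-V/def2-TZVP: it moves by +1.5 kcal/mol. That move has a median of +1.3 kcal/mol in its class (92 steps computed alike) and runs from +0.9 kcal/mol to +1.6 kcal/mol in eight of ten: this step lies inside that span. For a next step of this class computed alike: add the class's median to the barrier at M06-2X/def2-TZVP and allow for 0.4 kcal/mol: in eight of ten or more of these steps the sum lay that near the barrier at ωB97M-V/def2-TZVP. On this step itself 25.2 kcal/mol with the median added gives 26.5 kcal/mol, 0.2 kcal/mol from the 26.7 kcal/mol at ωB97M-V/def2-TZVP: within that allowance; taken as it is, the barrier at M06-2X/def2-TZVP misses that at ωB97M-V/def2-TZVP by 1.5 kcal/mol; this step is one of the 92 steps counted.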